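`C[C:3](=O)[O:6]/[CH:7]=[CH:9]\[C:1](c1ccccn1)=[O:8]>>C[C:3](=O)[O:8]/[C:1](c1ccccn1)=[CH:9]\[CH:7]=[O:6]`

`C[C:3](=O)[O:6]/[CH:7]=[CH:9]\[C:1](c1ccccc1F)=[O:8]>>C[C:3](=O)[O:8]/[C:1](c1ccccc1F)=[CH:9]\[CH:7]=[O:6]`

The two reactions drawn here belong to one class: read from left to right, each is a 1,5-shift of an acyl group between the two oxygens of an enol ester of a 1,3-dicarbonyl compound.

Same in both: the acetyl group, the three-carbon chain C7, C9, C1, and the two oxygens O6 and O8 at its ends. Each reactant is an enol ester and a ketone in one molecule. O6 carries the acetyl carbon C3 and is joined to C7, a double bond links C7 and C9, and C9 is joined to the ketone carbon C1, which holds O8. Bonds as drawn, for both reactions: O8-C3 forms and O6-C3 breaks, in the same step. Along the chain, C1-C9 rises to a double bond, C7-O6 rises to a double bond, O8-C1 drops to a single bond and C9-C7 drops to a single bond.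

The one change is the ring on C1. The 2-pyridyl member has a pyridine ring there, its nitrogen directly next to the ring carbon bonded to C1. The 2-fluorophenyl member has a benzene ring there, with fluorine on the ring carbon next to the one bonded to C1. C1 itself has no bond formed or broken as drawn, and it stands directly next to O8, the atom that takes up C3.

Each product is again an enol ester: O8 carries the acetyl group, C1 bears the ring and the double bond to C9, and C7 with O6 is an aldehyde.

At 1.0 kcal/mol or less a gap counts as too close to call; each structure is the one optimised at B3LYP-D3(BJ)/def2-SVP, whatever the level of its energy; the zero of both barriers is the reactant at its lowest located minimum; all barriers here are electronic energies in the gas phase.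

At B3LYP/def2-SVP one finds a barrier of 16.4 kcal/mol for the 2-pyridyl member and of 13.3 kcal/mol for the 2-fluorophenyl member, a gap of 3.1 kcal/mol with the 2-fluorophenyl member as the lower.

The 2-pyridyl member comes to a barrier of 14.4 kcal/mol at B3LYP-D3(BJ)/def2-SVP, the 2-fluorophenyl member to one of 13.6 kcal/mol; the gap, 0.8 kcal/mol, is too close to call.

The change from B3LYP/def2-SVP to B3LYP-D3(BJ)/def2-SVP moves the 2-pyridyl member's barrier by -2.0 kcal/mol and the 2-fluorophenyl member's by +0.3 kcal/mol: the gap (the 2-fluorophenyl member's barrier less the 2-pyridyl member's) goes from -3.1 kcal/mol to -0.8 kcal/mol and so moves by 2.3 kcal/mol.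

For the 311 pairs counted in this class, which 235 reactions make up, a single barrier moves by a median of 0.6 kcal/mol, the gap of a pair by a median of 0.2 kcal/mol, signs left aside; eight of ten gaps keep within 1.0 kcal/mol; of the 179 pairs whose gap is called at B3LYP/def2-SVP, the order is kept at B3LYP-D3(BJ)/def2-SVP by 159, turned round by none and too close to call for 20; this pair is one of those counted.

With a further pair of the class in view, the gap at B3LYP/def2-SVP carries over to B3LYP-D3(BJ)/def2-SVP as it is, within 1.0 kcal/mol in eight cases of ten; against a gap's 0.2 kcal/mol, a barrier's own median move is 0.6 kcal/mol: twice as much or more; how true either level is lies outside these numbers.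

Here the gap moves by 2.3 kcal/mol and so lies beyond the 1.0 kcal/mol that eight of ten keep; the 2-fluorophenyl member has the lower barrier at B3LYP/def2-SVP; at B3LYP-D3(BJ)/def2-SVP the two are too close to call.

How often such an estimate holds was counted on some computed cases of the class; for further cases it may hold less often.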